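`CC[C:7]1=[CH:5][CH2:1][N:3]=[N:8][C@@H:9]1c1ccccc1>>CC/[C:7]([CH:5]=[CH2:1])=[CH:9]/c1ccccc1.[N:3]#[N:8]`

`FC(F)(F)[C:7]1=[CH:5][CH2:1][N:3]=[N:8][C@@H:9]1c1ccccc1>>FC(F)(F)/[C:7]([CH:5]=[CH2:1])=[CH:9]/c1ccccc1.[N:3]#[N:8]`

The two reactions drawn here belong to one class: read from left to right, each is a retro-Diels-Alder loss of dinitrogen from a 3,6-dihydropyridazine to a diene.

Same in both, the ethyl member and the trifluoromethyl member: a six-membered ring, running C1, N3, N8, C9, C7, C5 and back to C1. It holds two double bonds, one between N3 and N8, the other between C5 and C7. C1 is a methylene carbon bonded to N3. C9 is bonded to N8, carries a phenyl group and one hydrogen, and is the drawn stereocentre.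

Two bonds break, the same two in both reactions: C1-N3 and C9-N8. No pair of unbonded atoms gets joined. The remaining changes are in bond order: C1-C5 rises to a double bond, C7-C9 rises to a double bond, C5-C7 drops to a single bond, and N8-N3 rises to a triple bond.

The one change between the members is the group on C7: ethyl in the ethyl member, trifluoromethyl in the trifluoromethyl member. Note for later: C7 is in neither breaking bond. It is bonded directly to C9, which loses its bond to N8, and it is the shared atom of C5-C7 and C7-C9.

Products: an open chain of C1, C5, C7 and C9, which is the diene, with the phenyl group on C9 and the varied group on C7, plus dinitrogen made of N3 and N8.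

A gap is called only where it is larger than 1.0 kcal/mol; both media are asked on one set of geometries, optimised in the gas phase; the two barriers have one kind of zero: the reactant at its lowest located minimum; all barriers here are electronic energies from one level, B3LYP-D3(BJ)/def2-SVP.

For the ethyl member the barrier in the gas phase is 10.3 kcal/mol, for the trifluoromethyl member it is 9.4 kcal/mol: 0.9 kcal/mol apart, and so too close to call.

The ethyl member's barrier stands at 12.7 kcal/mol and the trifluoromethyl member's at 11.5 kcal/mol in a conductor-like polarizable continuum model of acetonitrile; the trifluoromethyl member's is the lower by 1.2 kcal/mol.

The change from the gas phase to the conductor-like model of acetonitrile moves the ethyl member's barrier by +2.4 kcal/mol and the trifluoromethyl member's by +2.1 kcal/mol; taken as the trifluoromethyl member's barrier less the ethyl member's, the gap is -0.9 kcal/mol in the gas phase and -1.2 kcal/mol in the conductor-like model of acetonitrile, a move of 0.3 kcal/mol.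

For the 315 pairs counted in this class, which 253 reactions make up, the median size of a barrier's move is 1.9 kcal/mol, that of a gap's move 0.4 kcal/mol; 0.8 kcal/mol or less holds for eight of ten gaps; among the 144 pairs with a called gap in the gas phase the order is the same in the conductor-like model of acetonitrile for 124, the other way round for 1 and too close to call for 19; this pair is one of those counted.

If a further pair of this class is in question, the gap in the gas phase stands for the gap in the conductor-like model of acetonitrile, give or take 0.8 kcal/mol in eight cases of ten; a single barrier is another matter: its median move, 1.9 kcal/mol, is at least twice the gap's, 0.4 kcal/mol; the 0.8 kcal/mol comes from the spread of the gaps' moves and holds nothing of the error of the continuum model.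

Worked on this pair: a move of 0.3 kcal/mol, within the 0.8 kcal/mol that eight of ten keep; and an order that cannot be called in the gas phase is called in the conductor-like model of acetonitrile: the lower barrier is the trifluoromethyl member's.

How often such an estimate holds was counted on some computed cases of the class; for further cases it may hold less often.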